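`[H]/N=C\[C-:8]1[CH2:9][N+:1]1(C)C`

Two methyl groups sit on N1 and an imine side chain sits on C8 in `[H]/N=C\[C-:8]1[CH2:9][N+:1]1(C)C>>[H]/N=C\[C:8](=[CH2:9])[N:1](C)C`. The bonds that change in this step: a carbon-nitrogen bond breaks and a carbon-carbon single bond becomes a double bond; the members of its class, steps that start from one molecule, drawn from a public data set and recomputed here, share this pattern. Membership goes by the changing bonds and by which of them share an atom, not by what else the molecule bears; the largest member has 10 non-hydrogen atoms. The reactant is one molecule with two formal charges on neighbouring ring atoms: plus on N1, minus on C8. N1, C8 and C9 make up a three-membered ring. C9 is a methylene carbon with two hydrogens, bonded to N1 and C8. C8 carries no hydrogen; its three bonds go to N1, C9 and the side chain. That side chain is one carbon bearing a hydrogen, doubly bonded to a nitrogen that bears a hydrogen of its own. N1 has four bonds, to both ring carbons and both methyl groups. The N1-C9 bond breaks, and that opens the ring. C8-C9 rises to a double bond. The product is a neutral open chain whose new bond is that double bond, ending in a methylene at C9. C8 now bears the double bond, the side chain and N1, with no charge left on it, and N1 is a neutral nitrogen bonded to C8 and its two methyl groups. B3LYP-D3(BJ)/def2-SVP, gas phase, for energies, geometries and harmonic frequencies alike; in this class one molecule passes through the saddle point, and both barriers count from the minimum at the reactant end of the path. To the electronic barrier is added the change in zero-point energy, the energy that a molecule's vibrations keep even at absolute zero. This step has an electronic barrier of 13.2 kcal/mol; with zero-point energy it stands at 11.3 kcal/mol: a correction of -1.9 kcal/mol. Among 74 steps of this class the correction runs from -1.4 kcal/mol to -0.7 kcal/mol in four cases of five, with -1.1 kcal/mol as its median; the step told here lies under that range. With 1.1 kcal/mol taken off, the electronic barrier met the barrier with zero-point energy within 0.4 kcal/mol in at least four of five counted steps; the same serves for a further step of the class. Applied here the rule yields 12.1 kcal/mol, the calculation 11.3 kcal/mol; that leaves 0.8 kcal/mol, which is outside the margin.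

How often such an estimate holds was counted on some computed cases of the class; for further cases it may hold less often.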